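A: In `COC[CH2:8][C:2][N:4](C)C>>COC/[CH:8]=[CH:2]/[N:4](C)C`, H8-C2 forms and H8-C8 breaks. Those are the two bonds drawn as made and lost.

B: Read the two carbons for me. What does each carry in the reactant?

A: C2 is bonded to C8 and to N4, which bears two methyl groups, and C2 has no hydrogen. C8 is bonded to C2, to the methylene carbon of the methoxymethyl group and to two hydrogens, one of which is H8.

B: And in the product?

A: The former H8 sits on C2, C8 keeps one hydrogen, and C8-C2 rises to a double bond. The rest of the skeleton is drawn unchanged.

B: What class of step is that?

A: As drawn, from left to right, this step is a 1,2-shift of hydrogen in a singlet carbene.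

B: Then the open questions are numerical. How high is the saddle point, how much energy separates the two ends, and how far do those numbers differ between levels? Where were the structures found?

A: The saddle point and the minima on both sides were optimised at B3LYP-D3(BJ)/def2-SVP, and each other level is a single point on those geometries. Unless something else is named, an energy here is an electronic energy at B3LYP-D3(BJ)/def2-SVP in the gas phase and a barrier is counted from the reactant at its lowest located minimum. On its home level the step has a barrier of 29.1 kcal/mol at B3LYP-D3(BJ)/def2-SVP in the gas phase, in electronic energy, above the reactant at its lowest located minimum. The two ends are separated by a reaction energy of -34.5 kcal/mol at B3LYP-D3(BJ)/def2-SVP in the gas phase, in electronic energy, between the reactant and the product, each at its lowest located minimum.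

B: Take the other levels one at a time. What does M06-2X/6-31G(d) give on those geometries?

A: On those geometries the step has a barrier of 31.6 kcal/mol at M06-2X/6-31G(d)//B3LYP-D3(BJ)/def2-SVP in the gas phase, in electronic energy, above the reactant at its lowest located minimum. For the two ends the calculation yields a reaction energy of -33.5 kcal/mol at M06-2X/6-31G(d)//B3LYP-D3(BJ)/def2-SVP in the gas phase, in electronic energy, between the reactant and the product, each at its lowest located minimum. From B3LYP-D3(BJ)/def2-SVP to M06-2X/6-31G(d)//B3LYP-D3(BJ)/def2-SVP the barrier, counted from the reactant at its lowest located minimum, rises by 2.5 kcal/mol; both barriers are in electronic energy in the gas phase.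

B: Now the two levels that share a basis set. What comes from ωB97M-V/def2-TZVP?

A: On the same geometries the step comes out with a barrier of 31.1 kcal/mol at ωB97M-V/def2-TZVP//B3LYP-D3(BJ)/def2-SVP in the gas phase, in electronic energy, above the reactant at its lowest located minimum. The ends are separated by a reaction energy of -30.5 kcal/mol at ωB97M-V/def2-TZVP//B3LYP-D3(BJ)/def2-SVP in the gas phase, in electronic energy, between the reactant and the product, each at its lowest located minimum. From B3LYP-D3(BJ)/def2-SVP to ωB97M-V/def2-TZVP//B3LYP-D3(BJ)/def2-SVP the barrier, counted from the reactant at its lowest located minimum, rises by 2.0 kcal/mol; both barriers are in electronic energy in the gas phase.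

B: And ωB97X-D/def2-TZVP, on those geometries once again?

A: The calculation arrives at a barrier of 30.8 kcal/mol at ωB97X-D/def2-TZVP//B3LYP-D3(BJ)/def2-SVP in the gas phase, in electronic energy, above the reactant at its lowest located minimum. Between the ends stands a reaction energy of -32.1 kcal/mol at ωB97X-D/def2-TZVP//B3LYP-D3(BJ)/def2-SVP in the gas phase, in electronic energy, between the reactant and the product, each at its lowest located minimum. From B3LYP-D3(BJ)/def2-SVP to ωB97X-D/def2-TZVP//B3LYP-D3(BJ)/def2-SVP the barrier, counted from the reactant at its lowest located minimum, rises by 1.7 kcal/mol; both barriers are in electronic energy in the gas phase.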